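How high is the barrier of this step, and what does it tell me about the next step of its kind?

Let us read the groups at the reacting atoms straight off the reaction as drawn: `[H]\N=[CH:8]/[N:1]=C\[CH:3]=[N:6]/C>>[H]/N=[CH:8]\[N:6](C)[CH:3]1C=[N:1]1`. Its class: steps of two public data sets, computed anew, in which bonds between the same elements form, break and change their order in the same pattern.

The reactant is an open chain with three nitrogens and four carbons, and it has no ring. Three double bonds alternate with single bonds along the chain. At one end stands an imine group: a nitrogen bearing a hydrogen, double-bonded to C8. C8 carries one hydrogen and a single bond to N1. N1 bears no hydrogen and has just its two neighbours in the chain: C8 and, through a double bond, a carbon without a label. That unlabelled carbon carries one hydrogen and a single bond to C3. C3 carries one hydrogen and a double bond to N6. N6 bears the methyl group at the far end of the chain.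

Now take the bonds one at a time. Two bonds form and one breaks. C8-N1 breaks, which parts the imine group on C8 from N1. C8-N6 forms, which places that same group on N6. C3-N1 forms, joining N1 to C3 across the unlabelled carbon. C3-N6 drops to a single bond. At the saddle point, C3, N1, C8 and N6 make up a ring of four atoms.

The product, `[H]/N=[CH:8]\[N:6](C)[CH:3]1C=[N:1]1`, holds a new three-membered ring of C3, N1 and the unlabelled carbon. C3 now bears its hydrogen and N6, and N6 now bears the methyl group, C3 and C8.

Gas phase, electronic energies, barriers from the minimum at the reactant end of the path; the geometries come from B3LYP-D3(BJ)/def2-SVP. From B3LYP/def2-SVP to B3LYP-D3(BJ)/def2-SVP this step's barrier goes from 91.2 kcal/mol to 90.8 kcal/mol: by -0.4 kcal/mol. Eight of ten of the 101 steps of its class computed alike show a move between -1.7 kcal/mol and +0.2 kcal/mol, with a median of -0.6 kcal/mol: this step lies inside that span. The barrier at B3LYP/def2-SVP with the class's median added came within 1.1 kcal/mol of the barrier at B3LYP-D3(BJ)/def2-SVP in eight of ten or more of these steps: allow for as much on a next step of the class. For this step too the sum came within the allowance: 90.6 kcal/mol, 0.2 kcal/mol from its barrier at B3LYP-D3(BJ)/def2-SVP; taken as it is, the barrier at B3LYP/def2-SVP misses that at B3LYP-D3(BJ)/def2-SVP by 0.4 kcal/mol; this step is itself among the 101 steps counted.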